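Which bonds change in `c1coc([C:5]#[N+:2][CH-:1][C:3]2=[C:9]([CH3:10])CCC2)c1>>c1coc(/[CH:5]=[N:2]/[CH:1]=[C:3]2/CCC[C:9]2=[CH2:10])c1`?

The H10-C10 bond has to break and the H10-C5 bond has to form. The step drawn here, read from left to right, is a [1,6] shift of hydrogen from a methyl group, cis to the dipole on the far carbon of the vinyl group, to the nitrile carbon of a C-vinyl nitrile ylide, giving a 2-azatriene.

Start with the reactant, `[CH3:10][C:9]1=[C:3]([CH-:1][N+:2]#[C:5]c2ccco2)CCC1`. It is a neutral molecule with two formal charges, plus on N2 and minus on C1. N2 is triply bonded to C5 and singly bonded to C1. C5 carries a furan ring, joined through the ring carbon next to oxygen. C1 carries one hydrogen and is joined to C3. C3 and C9 are the double-bonded pair of a five-membered carbocycle, whose other three members are methylene groups. C10 is the methyl group on C9, and H10 is one of its three hydrogens.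

Now the product, `[CH2:10]=[C:9]1CCC/[C:3]1=[CH:1]/[N:2]=[CH:5]/c1ccco1`, which has no formal charges. H10 has passed from C10 to C5, and C5 bears the former H10 and the furan ring and is double-bonded to N2. C10 is a methylene end with two hydrogens. C10-C9 rises to a double bond, C9-C3 drops to a single bond, and C3-C1 rises to a double bond.

Every structure stays as optimised in the gas phase; a solvent model changes the energy alone; barriers are told in electronic energy, at B3LYP-D3(BJ)/def2-SVP; every barrier is taken from the reactant at its lowest located minimum. From the gas phase to a conductor-like polarizable continuum model of toluene this step's barrier goes from 14.8 kcal/mol to 15.5 kcal/mol; the shift with the change of medium is +0.7 kcal/mol. With 166 steps of this class counted, the shift of the barrier has +0.6 kcal/mol as its median and +0.4 kcal/mol to +0.8 kcal/mol as the span of eight in ten; this step does not belong to those counted and lies within that span. Where a further step of this class comes in, the barrier in the conductor-like model of toluene is estimated as the one in the gas phase plus 0.6 kcal/mol; that estimate has a margin of 0.2 kcal/mol (so far does the span reach from its median); the margin is as wide as the shift scatters in the class and says nothing of a model's accuracy. Carried out on this step, the rule gives 14.8 kcal/mol plus 0.6 kcal/mol, that is 15.4 kcal/mol; computed in the conductor-like model of toluene, the barrier is 15.5 kcal/mol; the gap, 0.1 kcal/mol, lies inside the margin; without the 0.6 kcal/mol of the rule the gap is 0.7 kcal/mol.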